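What happens to the atoms when this cyano diene meets this cyano alkyne, and how should I read the reaction energy of the step?

Good question; let us begin with the groups, just as the drawings show them. In `N#C/[CH:1]=[CH:5]\[CH:3]=[CH2:6]` a cyano group sits on C1, one end of the diene, and the other end, C6, is a plain methylene. In `N#C[C:8]#[CH:2]` another cyano group sits on C8, one carbon of the alkyne, and the other carbon, C2, bears a hydrogen. The whole step, both sides with their labels, is `N#C/[CH:1]=[CH:5]\[CH:3]=[CH2:6].N#C[C:8]#[CH:2]>>N#C[C@H:1]1[CH:5]=[CH:3][CH2:6][CH:2]=[C:8]1C#N`. The step drawn here, read from left to right, is a Diels-Alder reaction with an alkyne as the dienophile.

Now take the molecules one at a time. The diene is a chain of four carbons, with double bonds at C5-C1 and C6-C3, linked by the single bond C3-C5. The alkyne has its triple bond between C2 and C8. The product `N#C[C:8]1=[CH:2][CH2:6][CH:3]=[CH:5][C@@H:1]1C#N` is one molecule, a six-membered ring with two double bonds. Two bonds are new on that side: C6-C2 forms, and C1-C8 forms. C1-C8 joins the two carbons that carry cyano groups, and C6-C2 joins the two that carry none. No bond breaks outright as drawn; the other changes are changes of order. C5-C1 drops to a single bond. C6-C3 drops to a single bond. C3-C5 rises to a double bond. C2-C8 drops to a double bond. C1 is a stereocentre in the product, with one configuration drawn.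

The geometries, the harmonic frequencies and the energies all come from one level, B3LYP-D3(BJ)/def2-SVP in the gas phase; the class is one in which two molecules become one; each reaction energy is the difference between the separate, relaxed molecules of the two sides: what the product side has, less what the reactant side has. A correction of +4.7 kcal/mol leads from this step's reaction energy of -58.8 kcal/mol in electronic energy to -54.1 kcal/mol with zero-point energy. The correction is a change in zero-point energy, the energy that every vibration keeps even at absolute zero: one molecule made from two has more vibrations than the two had together. Over 22,029 computed steps of every class in which two molecules become one (up to 28 non-hydrogen atoms), the median of the corrections is +4.5 kcal/mol and four in five fall between +3.4 kcal/mol and +5.6 kcal/mol; without a class to go by, the estimate is the electronic reaction energy plus 4.5 kcal/mol, give or take 1.1 kcal/mol. That count is mostly of cycloadditions, though, and a whole class of any kind can lie outside its margin. For the 121 steps counted in this class alone the correction has a median of +4.5 kcal/mol and spans +3.7 kcal/mol to +5.2 kcal/mol in four cases of five; this step's own correction lies inside that range. The finer rule puts the reaction energy with zero-point energy of a further step of the class at its electronic reaction energy plus 4.5 kcal/mol, margin 0.8 kcal/mol (how far that range reaches from its median); a margin here is on the correction alone, not on the reaction energy's own accuracy. On this step the coarser rule gives -54.3 kcal/mol against -54.1 kcal/mol computed: 0.2 kcal/mol apart, inside the coarser rule's margin of 1.1 kcal/mol. The class's rule on this step: -58.8 kcal/mol plus 4.5 kcal/mol gives -54.3 kcal/mol, 0.2 kcal/mol from the computed -54.1 kcal/mol, inside the class's margin of 0.8 kcal/mol; here the two rules come equally near.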